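`CC(=O)c1ccc([CH2:3][S:2][S@@:1](C)=[O:9])cc1`

A benzene ring sits on C3 in `CC(=O)c1ccc([CH2:3][S:2][S@@:1](C)=[O:9])cc1>>CC(=O)c1ccc([CH:3]=[S:2])cc1.C[S:1][OH:9]`, and para to C3 that ring bears an acetyl group.

As drawn, from left to right, this step is a syn elimination of a thiosulfinate over five centres, giving a thiocarbonyl compound and a sulfenic acid.

What does the reactant hold at its reacting atoms? In `CC(=O)c1ccc([CH2:3][S:2][S@@:1](C)=[O:9])cc1`, C3 is a methylene carbon that bears H3 and a second hydrogen. It is bonded to S2, which carries no group beyond its bond to S1. S1 is the stereocentre of the molecule: it bears a methyl group and O9, drawn as a double bond to oxygen.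

Which bonds break and which form? The C3-H3 bond breaks, and S2-S1 breaks. H3-O9 forms.

What shape do the reacting atoms take at the saddle point? There C3, S2, S1, O9 and H3 form a ring of five atoms.

What is new in the products? C3-S2 rises to a double bond in `CC(=O)c1ccc([CH:3]=[S:2])cc1`, and C3 now bears one hydrogen beside the benzene ring. S1-O9 drops to a single bond in `C[S:1][OH:9]`, where S1 bears the methyl group and O9 bears the former H3.

Measured from the reactant at its lowest located minimum, the two barriers share one level, B3LYP-D3(BJ)/def2-SVP, which also gave geometries and harmonic frequencies; the gas counts as ideal, 1 atm, 298.15 K; in this class one molecule passes through the saddle point. From electronic to Gibbs free energy a barrier adds three changes: zero-point energy, thermal enthalpy, and entropy times minus the temperature. For this step the calculation gives 14.9 kcal/mol in electronic energy and 11.2 kcal/mol in free energy: its correction is -3.7 kcal/mol. 32 steps counted for the class: a median correction of -3.3 kcal/mol, four in five between -3.8 kcal/mol and -2.8 kcal/mol; this step's correction lies inside that range. The rule to carry over: electronic barrier less 3.3 kcal/mol gives the barrier in free energy, within 0.5 kcal/mol for at least four in five counted steps. Checked on this step itself: 11.6 kcal/mol from the rule, 11.2 kcal/mol from the calculation, a distance of 0.4 kcal/mol, inside the margin. Oxidised sulfur needs a larger basis than def2-SVP. This step's electronic barrier is better taken from ωB97M-V/def2-TZVP, which on the same geometries gives 25.4 kcal/mol.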